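On seeing the structures, the forecaster thought of charge before anything else. The step as drawn is `c1c2c(n(C([C@H]3[N:2]([C@@H](c4cnccc4)SC3)CCC[CH2:9][Br:4])=O)c1)cc(cc2)OCc1ccccc1>>c1cc(cnc1)[C@H]1SC[C@@H](C(n2ccc3c2cc(cc3)OCc2ccccc2)=O)[N+:2]21[CH2:9]CCC2.[Br-:4]`. The step is a displacement of bromide by an amine of the same chain, which closes a ring. The forecaster reasoned that a neutral molecule would here become a separating ion pair, with nothing around it to pay for the charge. It reasoned that this cost would weigh on the barrier and that much of the charge would have developed at the saddle point. A five-membered closure should come easily, but the tether should keep the approach from being linear. The angle at C9 between nitrogen and bromine should bend somewhat, at a small extra cost.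

The forecaster judged N2 a poor nucleophile for a tertiary amine. It thought the two ring carbons beside N2 would get in the way of the attack. The forecaster argued that the carbonyl, the sulfur-bearing carbon and the pyridine ring would lower the electron density at N2 and work against the developing ammonium charge. Against all this, it expected the large polarizable molecule to stabilise the departing bromide electrostatically. Bromide should also be a good leaving group. On balance the forecaster concluded with one figure for the barrier.

For the geometry, the lack of surroundings should leave C9-Br4 strongly stretched at the saddle point. The forecaster expected the forming N2-C9 bond to be fairly advanced. The neighbours of the nitrogen and the tether should keep that bond from being any shorter.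

The source of the geometries and energies is a neural network potential named OrbMol v2. Counting starts at the minimum on the reactant side, in gas-phase electronic energy, except where stated. For the ring closure as a whole, the computation shows a 21.3 kcal/mol reaction energy between the two end minima, with the products still together as an ion pair. The transition state carries a 34.6 kcal/mol barrier, and the blind guess of 29.0 kcal/mol for the barrier came out 5.6 kcal/mol too low. The path began from one starting conformer.

How far have the two changing bonds come at the transition state? GFN2-xTB gave the Wiberg bond orders. On that measure the structure shows N2-C9 with a bond order of 0.37 at the saddle point and C9-Br4 with a bond order of 0.50.

Now the lengths, beginning with the bond to bromine. The reactant has C9-Br4 at 1.95 Å at the start of the path. The saddle point shows a C9-Br4 separation of 2.59 Å at the saddle, and the forecast of 2.60 Å for C9-Br4 ended up 0.01 Å too long. The new ring bond is best read from the product, which has N2-C9 measuring 1.52 Å at the path's end. The optimised saddle point shows N2-C9 measuring 1.97 Å at the saddle point, and the forecast of 2.02 Å for N2-C9 turned out 0.05 Å too long. The potential was trained to match ωB97M-V with def2-TZVPD. The reaction energy is uphill only because nothing solvates the ions in the gas phase: in a polar solvent such a ring closure runs downhill, to the ammonium salt.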